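`CN1C(=O)[CH:9]=[C:4]1C.[CH4:1]`

The ring of atoms in which the bonds change has four members at the saddle point, C4, C9, H1 and C1, and it belongs to the reaction `CN1C(=O)[CH:9]=[C:4]1C.[CH4:1]>>CN1C(=O)[CH2:9][C:4]1(C)[CH3:1]`. A carbon-carbon bond forms, a carbon-hydrogen bond forms, a carbon-hydrogen bond breaks and a carbon-carbon double bond becomes a single bond: this step and the other members of its class, steps that start from two molecules, taken from a public data set and computed anew, share this pattern of bonds. Of a structure only the changing bonds, and which of them have an atom in common, decide on membership; 10 non-hydrogen atoms is the largest member's size. One molecule is an unsaturated lactam whose ring holds four atoms: a nitrogen, a carbonyl carbon, C9 and C4. The ring nitrogen carries a methyl group and is bonded to the carbonyl carbon and to C4. The double bond of the ring joins C4 and C9. At C4 stand the ring nitrogen and a methyl group, and this atom bears no hydrogen. At C9 stand the carbonyl carbon and one hydrogen. The other molecule is methane, in which C1 carries H1 and three further hydrogens. The C1-H1 bond breaks, and both of its atoms find new partners in the double bond of the lactam. The new bond C4-C1 joins the methane carbon to the ring carbon next to nitrogen. The new bond C9-H1 joins the hydrogen to the ring carbon next to the carbonyl group. C4-C9 drops to a single bond. In the product, a saturated lactam, C4 bears two methyl groups, one of them built on C1, and C9 is a methylene carbon that holds the former H1. The two barriers are taken from the separated molecules; one level serves throughout, B3LYP-D3(BJ)/def2-SVP, for geometries and harmonic frequencies too; free energies are for ideal gases at 1 atm each, 298.15 K; in this class two molecules meet at the saddle point. Three terms lead from the electronic barrier to the free energy of activation: zero-point energy, thermal enthalpy, and minus the temperature times the entropy, each as a change. This step's barrier goes from 63.5 kcal/mol in electronic energy to 70.4 kcal/mol in free energy: by +6.9 kcal/mol. Two molecules become one unit at the saddle point, so free motion turns into vibration: the entropy term alone comes to +9.6 kcal/mol. 72 of this class's steps give a median correction of +12.5 kcal/mol; their middle four fifths span +10.0 kcal/mol to +14.5 kcal/mol; the step told here lies under that range. On a further step of the class add 12.5 kcal/mol to the electronic barrier and keep a margin of 2.5 kcal/mol: that held in at least four of five counted steps. For this step the sum is 76.0 kcal/mol, the computed barrier 70.4 kcal/mol: a gap of 5.6 kcal/mol, outside the margin.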